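What does the forecaster have on the board? It has the drawn structures, the list of bonds that change, the level and the medium. It has no number from the calculation: no energy, no length, no charge. Here is the step as we all see it: `CO[C:9]1=[C:1](OC)[C@H:7](OC(F)(F)F)[C:6]1=O>>CO[C:9](/[C:1](OC)=[CH:7]\OC(F)(F)F)=[C:6]=O`.

Let us read it from left to right. On the left we have a four-membered ring. C6 bears the carbonyl oxygen and is joined to C7 and C9. C9 is double-bonded to C1, each of these two carbons carries a methoxy group, and C7 carries a hydrogen and the trifluoromethoxy group. On the right the ring is gone: C6-C7 breaks, C6-C9 rises to a double bond, C1-C7 rises to a double bond, and C9-C1 drops to a single bond. As drawn, from left to right, this step is an electrocyclic ring opening of a cyclobutenone to a vinylketene.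

Now we follow the forecaster from these structures. The forecaster argued that the oxygen on C7 could mix a lone pair into the breaking bond and would ease the opening. The forecaster thought that the trifluoromethyl group on that oxygen would blunt this help. The methoxy group on C9 should conjugate with the ketene as it forms and should ease the opening further. The methoxy group on C1 should work the other way by strengthening the ring double bond. The forecaster concluded that these effects would settle on one figure for the barrier. It reasoned that the transition state would be central and that C6-C7 would be stretched there to a definite guessed length.

Now we turn to the calculation, and to the height of the climb. The level is ωB97M-V/def2-TZVP//B3LYP-D3(BJ)/def2-SVP in the gas phase and the energies are given in enthalpy, unless something else is named; a barrier is counted from the reactant at its lowest located minimum. For this opening the calculation gives a barrier of 36.0 kcal/mol in enthalpy above the reactant at its lowest located minimum at ωB97M-V/def2-TZVP//B3LYP-D3(BJ)/def2-SVP in the gas phase. The blind forecast of 26.0 kcal/mol for the barrier in enthalpy above the reactant at its lowest located minimum at ωB97M-V/def2-TZVP//B3LYP-D3(BJ)/def2-SVP in the gas phase was 10.0 kcal/mol too low. Between the two ends of the step we then have a 17.8 kcal/mol reaction energy in enthalpy between the separate, relaxed molecules of the two sides at ωB97M-V/def2-TZVP//B3LYP-D3(BJ)/def2-SVP in the gas phase. And what lies between those ends? The path runs in one stage.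

Next we go to the bond that breaks. In the optimised structures we go from C6-C7 at 1.56 Å at the reactant end of the path to C6-C7 at 2.28 Å at the transition state. The forecast of 2.10 Å for C6-C7 was 0.18 Å too short.

Now for the electrons: bond orders are Wiberg bond orders in the IAO basis and charges are IAO charges, at B3LYP-D3(BJ)/def2-SVP. Take the two atoms of the breaking bond, starting with the carbonyl carbon. Along the path we have C6 with a charge of 0.33 e at the reactant end of the path, then C6 with a charge of 0.37 e at the transition state. Its partner gives C7 with a charge of 0.02 e at the reactant end of the path, then C7 with a charge of -0.09 e at the transition state.

Last come the bonds themselves. The breaking bond has a C6-C7 bond order of 0.30, and C6-C7 stands at 70% of its change in bond order. Around it stand a C6-C9 bond order of 1.35, a C1-C7 bond order of 1.32 and a C9-C1 bond order of 1.22. The blind forecast that the transition state would be central does not hold: this is a late transition state.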